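Which bonds are made and broken in `CCC[c:7]1nc[cH:9][n:4][n:3]1.C1CC1[C:2]#[CH:6]>>CCC[c:7]1nc[cH:9][c:2](C2CC2)[cH:6]1.[N:4]#[N:3]`, and how high is the barrier of this step? C7-C6 and C9-C2 have to be made, and C7-N3 and N4-C9 have to be broken. As drawn, from left to right, this step is a Diels-Alder reaction of a triazine or pyridazine with an alkyne in which dinitrogen leaves in the same kinetic step. From the saddle point the path followed at this level leads down to the aromatic ring and dinitrogen and passes the bicyclic adduct's geometry without stopping at a minimum. The first reactant, `CCC[c:7]1nc[cH:9][n:4][n:3]1`, is a triazine, a six-membered ring that holds three nitrogen atoms. In it, C7 lies between N3 and the third ring nitrogen and carries the propyl group, while C9 is bonded to N4 and carries a hydrogen. The second reactant, `[CH:6]#[C:2]C1CC1`, is a terminal alkyne: C2 carries the cyclopropyl group, C6 carries a hydrogen, and C6-C2 is the triple bond. N3 and N4 are neighbours in the triazine ring, and they leave as dinitrogen, `N#N`. The new six-membered ring in `CCC[c:7]1[cH:6][c:2](C2CC2)[cH:9]cn1` is a pyridine whose ring nitrogen is the third nitrogen of the triazine. C6 and C2 now stand in this ring between C7 and C9, with C6 bearing its hydrogen and C2 the cyclopropyl group. Gas phase, electronic energies, barriers from the separated molecules; the geometries come from B3LYP-D3(BJ)/def2-SVP. +3.3 kcal/mol: by so much this step's barrier moves from B3LYP-D3(BJ)/def2-SVP, 19.7 kcal/mol, to ωB97M-V/def2-TZVP, 23.0 kcal/mol. The class's own record, 296 steps computed alike: a median move of +4.1 kcal/mol, eight of ten from +3.0 kcal/mol to +6.4 kcal/mol: this step lies inside that span. A next step of this class computed alike: its barrier at B3LYP-D3(BJ)/def2-SVP plus the class's median, give or take 2.3 kcal/mol, is what to expect at ωB97M-V/def2-TZVP: it held in eight of ten or more of these steps. Taken as it is, this step's barrier at B3LYP-D3(BJ)/def2-SVP misses the one at ωB97M-V/def2-TZVP by 3.3 kcal/mol; adding the median gives 23.8 kcal/mol and leaves 0.8 kcal/mol: within the allowance. This step belongs to the 296 steps counted.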